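`C[N:6]=[N+:9]=[N-:1].CC(C)C[C:2]#[CH:4]`

Two bonds have to be made in this step, N6-C4 and N1-C2, and no bond is drawn as breaking. The azide takes part through both ends of its nitrogen chain: N6 carries the methyl group, N1 is the bare terminal nitrogen with the formal negative charge, and N9, between them, holds the formal positive charge. The alkyne takes part through its two triple-bonded carbons: C2 carries the branched alkyl chain and C4 carries the terminal hydrogen. The reaction as drawn is `C[N:6]=[N+:9]=[N-:1].CC(C)C[C:2]#[CH:4]>>CC(C)C[c:2]1[n:1][n:9][n:6](C)[cH:4]1`.

The step drawn here, read from left to right, is a 1,3-dipolar cycloaddition of an azide to an alkyne.

In the product, C2, N1, N9, N6 and C4 make up a ring of five atoms, with the alkyl chain on C2, the methyl group on N6 and the hydrogen on C4. N6-N9, N9-N1 and C4-C2 join the same atoms on both sides of the arrow, and the drawing alone gives no measure of what happens to them. The drawn structures give neither the height of the path nor the course of the bonds along it, and those are the matters to follow here, from the reactant end to the product end.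

For the energies that come, unless the sentence names something else, read every energy as electronic energy at B3LYP-D3(BJ)/def2-SVP in the gas phase and every barrier as measured from the complex of the two partners. For the bonds, the bond orders are of Wiberg's kind, in the IAO basis.

The atoms to watch are N6 and C4 on one side of the forming ring, N1 and C2 on the other. 24% of the way along the stretch of the path in which the bonds change, the electronic energy at B3LYP-D3(BJ)/def2-SVP in the gas phase lies 19.4 kcal/mol above the complex of the two partners; N6-C4 measures 2.24 Å (bond order 0.22), N1-C2 measures 2.27 Å (0.22).

Where does the transition state lie? The transition state is reached at 30% of the stretch of the path in which the bonds change. At the transition state the two forming bonds stand, on average, at 22% of their change in bond order; under 40% counts as early and over 60% as late, so it is early; the per cent of the stretch measures something else, the place on the way.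

How high does it stand? The calculation gives a 19.8 kcal/mol barrier at B3LYP-D3(BJ)/def2-SVP in the gas phase, in electronic energy, above the complex of the two partners. Beside it stands a 23.9 kcal/mol barrier at ωB97M-V/def2-TZVP//B3LYP-D3(BJ)/def2-SVP in the gas phase, in electronic energy, above the complex of the two partners.

Do N6-C4 and N1-C2 change together or one after the other? Along the path N6-C4 and N1-C2 change together. Which of the two has come further at the transition state? N6-C4 and N1-C2 are about equally far along at the transition state. At what place on the stretch have N6-C4 and N1-C2 each made half of their change? N6-C4 has made half of its change by 55% of the stretch of the path in which the bonds change, and N1-C2 has made half of its change by 55% of that stretch.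

Then the same two pairs of atoms, N6 with C4 and N1 with C2, are read once again. 98% of the way along the stretch of the path in which the bonds change, the electronic energy at B3LYP-D3(BJ)/def2-SVP in the gas phase lies 49.8 kcal/mol below the complex of the two partners; N6-C4 measures 1.45 Å (bond order 1.17), N1-C2 measures 1.42 Å (1.25). From the point at 98% of that stretch the energy has 19.9 kcal/mol yet to fall to the minimum at the product end of the path. The step as a whole has a -69.7 kcal/mol reaction energy at B3LYP-D3(BJ)/def2-SVP in the gas phase, in electronic energy, between the minima at the two ends of the path.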